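At what point of its path does the saddle point of the step `COC(=O)[C:8]([O:2][CH2:5][C:1]#[CH:9])=[CH2:6]>>COC(=O)[C:8](=[O:2])[CH2:6][CH:9]=[C:1]=[CH2:5]` lie, and where does that place the step among the steps of its class?

C6-C9 has to be made and O2-C5 has to be broken. The reactant `[CH:9]#[C:1][CH2:5][O:2][C:8](=[CH2:6])C(=O)OC` is a methyl ester whose alkene carbon C8 carries both the ester group and the ether oxygen O2. The product `[CH2:5]=[C:1]=[CH:9][CH2:6][C:8](=[O:2])C(=O)OC` is again a methyl ester, now with a ketone at C8 and an allene at the other end of a methylene group. The step drawn here, read from left to right, is a propargyl Claisen-type [3,3]-sigmatropic rearrangement to an allene.

In the reactant, O2 links two carbon fragments. On one side stands C8, joined to C6 by a double bond and to the carbonyl carbon of the ester group. C6 is a methylene end that bears two hydrogens. On the other side stands C5, a methylene group joined to C1. C1 carries no hydrogen and is joined to C9 by a triple bond, and C9 is the alkyne end with its one hydrogen. The atoms that have to meet, C6 and C9, are the two ends of one chain of six atoms: C6, C8, O2, C5, C1, C9.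

The new bond C6-C9 forms between the methylene end and the alkyne end, and O2-C5 breaks in the same step. C8-O2 rises to a double bond, which gives the ketone, and C6-C8 drops to a single bond. C5-C1 rises to a double bond and C1-C9 drops to a double bond, which gives the allene, with C1 at its centre, C5 as its methylene end and C9 as the carbon that keeps its hydrogen. C6 remains a methylene group, now between C8 and C9. The ester group stays on C8, and in the product it stands right beside the ketone carbonyl. At the saddle point the reacting atoms form a ring of six atoms. Of these reacting atoms, C8 alone bears a group other than hydrogen.

A bond's progress is the share made of its change in Wiberg bond order from end to end of the path; the energies, electronic, in the gas phase, at B3LYP-D3(BJ)/def2-SVP, count from the minimum at the reactant end of the path. 23.2 kcal/mol up to the saddle point, -23.7 kcal/mol from end to end of the path. At the saddle point C6-C9 measures 2.08 Å (bond order 0.40) and O2-C5 measures 1.72 Å (bond order 0.58). On the mean the two forming and breaking bonds have come 39% of their way at the saddle point; the 206 steps of its class computed alike show a median of 39%, eight of ten between 35% and 40%: this step lies at that median. Of these steps the half with a reaction energy of -23.6 kcal/mol or under has its saddle points at a median of 38%, the other half at 40%: in this class the bonds have come less far at the saddle points of the more downhill steps; this step is of the more downhill half. Beside two other classes computed alike, from the most downhill on, each with its median reaction energy and the median of how far the bonds have come at its saddle points: an allylboration of an aldehyde, 88 steps: -35.9 kcal/mol, 38%; this step's class, 206 steps: -23.6 kcal/mol, 39%; a loss of dinitrogen from a diazirine to a carbene, 59 steps: +3.0 kcal/mol, 39%. In this step's class the bonds have come within 4 points of the class's median in eight of ten or more of the steps: so much to allow for on a next step of the class; less far the more downhill that next step is. At the more reliable ωB97M-V/def2-TZVP the median reaction energy for the loss of dinitrogen from a diazirine to a carbene would be about -2 kcal/mol in place of +3.0 kcal/mol, so over half of the steps counted for it are downhill, not uphill.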